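`CC[C:7]1=[CH:5][C:8](=O)[C@H:2]1F`

C8-C2 is the bond that has to break: the single bond joining the carbonyl carbon C8 to the fluorine-bearing carbon C2. No new connection between atoms is made anywhere in this reaction. In the same step C8-C5 rises to a double bond, C7-C2 rises to a double bond, and C5-C7 drops to a single bond. With the reacting atoms labelled, the whole change is `CC[C:7]1=[CH:5][C:8](=O)[C@H:2]1F>>CC/[C:7]([CH:5]=[C:8]=O)=[CH:2]\F`.

The starting material, `CCC1=CC(=O)[C@H]1F`, is a four-membered ring ketone with one double bond in the ring, all four ring atoms being carbon. Walking round it with the labels in hand, `CC[C:7]1=[CH:5][C:8](=O)[C@H:2]1F`, we start at C7, which carries the ethyl group and no hydrogen. Next comes C5, which carries one hydrogen, and then the carbonyl carbon C8, which holds the oxygen. Last is C2, which carries the fluorine and one hydrogen, and which is bonded back to C7. C2 is the one stereocentre in the drawing. The ethyl group and the fluorine therefore stand on neighbouring ring atoms, C7 and C2.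

The product, `CC/C(C=C=O)=C\F`, has no ring, and its labelled form is `CC/[C:7]([CH:5]=[C:8]=O)=[CH:2]\F`. Every group stays on the atom that carried it: the ethyl group on C7, the hydrogen on C5, the oxygen on C8, the fluorine and its hydrogen on C2. C8 now has two double bonds, one to oxygen and one to C5, and it stands at one end of the carbon chain. C2 stands at the other end, and the ethyl group is a branch at C7. C2 is a stereocentre no longer. The drawn stereochemistry now lies in the double bond between C7 and C2, with the fluorine on the same side as the ethyl group and across from C5.

For this reaction's class there is a card, counted over 42 reactions that we computed ourselves; as drawn, each is an electrocyclic ring opening of a cyclobutenone to a vinylketene, and each has a path that joins its two ends; all of them are computed here along the path that forms the new stereogenic double bond in the (E) form, and have an alkyl group as their varied group. At ωB97M-V/def2-TZVP//B3LYP-D3(BJ)/def2-SVP in the gas phase, all energies are electronic; a barrier counts from the minimum at the reactant end of the path. The card's barriers have a median of 29.1 kcal/mol; eight of ten lie between 25.0 kcal/mol and 33.3 kcal/mol. The card's test on itself: each member is left out in turn and given the median of the others; the mean absolute error is 2.5 kcal/mol, and 48% of the estimates lie within two kcal/mol. The card's estimate for this reaction, made without it, comes to 29.1 kcal/mol. Its calculated barrier is 26.0 kcal/mol. This barrier lies inside the span in which eight of ten of the card's barriers lie. The estimate is 3.1 kcal/mol too high; this miss is larger than the card's mean error, 2.5 kcal/mol. At the saddle point, for C8-C2 the card's middle eight tenths run from 2.09 Å to 2.19 Å, the card's estimate is 2.12 Å, the calculated length 2.09 Å. Judged by how far the bond changes have come, the transition state is central.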